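Start with what sits around the reacting carbons. In `C1CC12[CH:4]=[CH:5][CH:6]=[CH:7]2` the four atoms C4, C5, C6 and C7 make up the two double bonds of a five-membered ring. The fifth ring atom, bonded to both C4 and C7, is a spiro carbon that also belongs to a cyclopropane. In `O=[N+]([O-])[CH:2]=[CH2:3]` the nitro group sits on C2, while C3 is a plain methylene end.

The product `O=[N+]([O-])[C@@H:2]1[C@@H:7]2C3(CC3)[C@@H:4]([CH:5]=[CH:6]2)[CH2:3]1` shows what has to happen. C4-C3 forms and C7-C2 forms. C4-C5 drops to a single bond, C6-C7 drops to a single bond, and C3-C2 drops to a single bond. C5-C6 rises to a double bond. The nitro group stays on C2, which is now next to C7, and the spiro carbon becomes the bridge of the new bicyclic skeleton, keeping its cyclopropane. At the saddle point the reacting atoms form a ring of six, and the arrangement found is the exo one.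

How high is the climb to that saddle point, and how does the figure change when the same structures are handed to another basis set or another functional? One set of structures serves throughout: the saddle point and the minima on both sides were optimised once, and every other level is a single point on them. For the bookkeeping, the level is B3LYP-D3(BJ)/def2-SVP in the gas phase and the energies are given in electronic energy, unless something else is named; a barrier is counted from the separated molecules.

On the barriers, the calculation gives the following: on the geometries optimised at B3LYP-D3(BJ)/def2-SVP, the saddle point's and those of the minima on both sides, the barrier in electronic energy above the separated molecules in the gas phase comes to 12.1 kcal/mol at B3LYP-D3(BJ)/def2-TZVP, 13.4 kcal/mol at M06-2X/def2-TZVP and 7.4 kcal/mol at B3LYP-D3(BJ)/def2-SVP.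

What does the step release? With the geometry's own level the calculation gives a reaction energy of -28.9 kcal/mol in electronic energy between the separate, relaxed molecules of the two sides at B3LYP-D3(BJ)/def2-SVP in the gas phase. With the other basis set and the same functional it gives a reaction energy of -20.9 kcal/mol in electronic energy between the separate, relaxed molecules of the two sides at B3LYP-D3(BJ)/def2-TZVP//B3LYP-D3(BJ)/def2-SVP in the gas phase. With the other functional it gives a reaction energy of -27.5 kcal/mol in electronic energy between the separate, relaxed molecules of the two sides at M06-2X/def2-TZVP//B3LYP-D3(BJ)/def2-SVP in the gas phase.

Now the barrier shifts against the geometry's own level, in the same order. By the calculation, going from B3LYP-D3(BJ)/def2-SVP to B3LYP-D3(BJ)/def2-TZVP//B3LYP-D3(BJ)/def2-SVP, in electronic energy in the gas phase, raises the barrier, counted from the separated molecules, by 4.7 kcal/mol. Likewise, going from B3LYP-D3(BJ)/def2-SVP to M06-2X/def2-TZVP//B3LYP-D3(BJ)/def2-SVP, in electronic energy in the gas phase, raises the barrier, counted from the separated molecules, by 6.0 kcal/mol.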